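Look at this aldehyde, `C[C:9]([CH3:3])=[C:2]([CH:4]=[O:7])c1ccccn1`, and at `COc1ccccc1[C:2]([CH:4]=[O:7])=[C:9](C)[CH3:3]` beside it. What sits on the reacting atoms? In both, a methyl carbon on C9 carries the hydrogen that will move, and the aldehyde group on C2 supplies the oxygen that will receive it. Now see the reaction with its labels: `C/[C:9]([CH3:3])=[C:2](\c1ccccn1)[CH:4]=[O:7]>>C[C:9](=[CH2:3])/[C:2](c1ccccn1)=[CH:4]\[OH:7]`. H3-C3 breaks and H3-O7 forms. Along the chain, C3-C9 rises to a double bond, C9-C2 drops to a single bond, C2-C4 rises to a double bond and C4-O7 drops to a single bond.

What has been changed? Only the group on C2, which is 2-pyridyl in the first molecule and 2-methoxyphenyl in the second. C2 is bonded to both C4 and C9, and it stands two bonds from C3 and two bonds from O7.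

What would you predict from the drawings alone? The forecaster reasoned that the ring nitrogen of the 2-pyridyl member would stabilise the reactant through a weak contact with the hydrogen on C4. It reasoned that O7 would become richer in electrons as H3 arrived, and that the nitrogen lone pair would repel it. The forecaster expected the electron-donating ring of the 2-methoxyphenyl member to help spread partial positive character over the C2-C9-C3 framework. The forecaster concluded that the 2-methoxyphenyl member would pass the barrier more easily, and it guessed a size for the gap.

Read every energy as electronic energy at ωB97M-V/def2-TZVP on geometries from B3LYP-D3(BJ)/def2-SVP in the gas phase unless the sentence names something else, and every barrier as measured from the reactant at its lowest located minimum. The blind forecast that the 2-methoxyphenyl member would have the lower barrier does not hold: the barrier in electronic energy above the reactant at its lowest located minimum at ωB97M-V/def2-TZVP//B3LYP-D3(BJ)/def2-SVP in the gas phase for the 2-pyridyl member, 27.5 kcal/mol, is lower than that for the 2-methoxyphenyl member, 29.2 kcal/mol. On the size of the gap, the blind forecast of 1.5 kcal/mol for the gap by which the 2-methoxyphenyl member would lie below the other, both barriers taken in electronic energy above the reactant at its lowest located minimum at ωB97M-V/def2-TZVP//B3LYP-D3(BJ)/def2-SVP in the gas phase, came out 3.2 kcal/mol too large.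

What, then, does swapping the group on C2 do to the barrier? The barrier in electronic energy above the reactant at its lowest located minimum at ωB97M-V/def2-TZVP//B3LYP-D3(BJ)/def2-SVP in the gas phase of the 2-pyridyl member lies 1.7 kcal/mol below that of the 2-methoxyphenyl member.

Now turn to the transition states, and take H3-O7 and then H3-C3 in each. By bond order is meant the Wiberg bond order in the IAO basis, at B3LYP-D3(BJ)/def2-SVP. Set side by side, the two members are about the same in the H3-O7 distance, the H3-C3 distance, the share of its change in bond order that H3-O7 has made and the share of its change in bond order that H3-C3 has made, all at the transition state. How do the two bonds stand within each member? At the transition state of the 2-pyridyl member, H3-C3 and H3-O7 are about equally far along, and at the transition state of the 2-methoxyphenyl member, H3-C3 and H3-O7 are about equally far along. Where does the saddle point lie on the path? The transition state is central in both members.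

Where does the step end? The reaction energy in electronic energy between the reactant and the product, each at its lowest located minimum at ωB97M-V/def2-TZVP//B3LYP-D3(BJ)/def2-SVP in the gas phase for the 2-methoxyphenyl member, 8.7 kcal/mol, is higher than that for the 2-pyridyl member, 5.7 kcal/mol.

And what do you see at the level used for the geometries? The barrier in electronic energy above the reactant at its lowest located minimum at B3LYP-D3(BJ)/def2-SVP in the gas phase for the 2-methoxyphenyl member, 25.7 kcal/mol, is higher than that for the 2-pyridyl member, 23.7 kcal/mol.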